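Groups at the reacting atoms, read straight off the drawing `[CH:2]#[N+:8][S-:6].COC[CH:4]=[C:1](C)C>>COC[C@H:4]1[CH:2]=[N:8][S:6][C:1]1(C)C`: C1 carries two methyl groups, C4 carries one hydrogen and a methoxymethyl group, and C2 carries one hydrogen besides its bond to N8.

The step drawn here, read from left to right, is a 1,3-dipolar cycloaddition of a nitrile sulfide to an alkene.

On the left stand two separate molecules. The nitrile sulfide `[CH:2]#[N+:8][S-:6]` is a three-atom chain: C2 is triple-bonded to N8, N8 has a formal positive charge, and S6, at the other end, has a formal negative charge. The alkene `COC[CH:4]=[C:1](C)C` has its double bond between C4 and C1, and a methylene carbon links C4 to the ether oxygen.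

On the right stands one molecule, `COC[C@H:4]1[CH:2]=[N:8][S:6][C:1]1(C)C`, with a five-membered ring of three carbons, one nitrogen and one sulfur, and no formal charges. Two bonds form: C2-C4 joins the end carbon of the chain to the alkene carbon with the methoxymethyl group, and S6-C1 joins the sulfur to the alkene carbon with the two methyl groups. C4-C1 drops to a single bond. C2-N8, triple on the left, is drawn double on the right. No connection between two atoms is gone from the product side. C4 is drawn as a stereocentre with one configuration.

Each reaction energy is taken between the separate, relaxed molecules of the two sides; electronic energies in the gas phase are used throughout; one set of geometries, optimised at B3LYP-D3(BJ)/def2-SVP, serves both levels. From M06-2X/def2-TZVP to ωB97M-V/def2-TZVP this step's reaction energy goes from -48.4 kcal/mol to -53.6 kcal/mol, a shift of -5.2 kcal/mol. In this class, with 792 steps counted, the shift has its median at -6.0 kcal/mol; -6.6 kcal/mol to -5.3 kcal/mol holds eight of ten; this step is among those counted and lies over that span. Given a further step of the class, take 6.0 kcal/mol off its reaction energy at M06-2X/def2-TZVP to estimate the one at ωB97M-V/def2-TZVP, give or take 0.7 kcal/mol (how far that span reaches from its median); the margin is on the shift between the two levels alone, not on how accurate either level is. On this step: -48.4 kcal/mol less 6.0 kcal/mol gives -54.4 kcal/mol; at ωB97M-V/def2-TZVP the calculation gives -53.6 kcal/mol, 0.8 kcal/mol away, outside the margin.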